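Which bonds change in `CS[C:11]1=[CH:7][C@@H:8]2[C:2](c3ccccc3)=[CH:4][C@H:5]1[C:9](=O)[O:1]2>>O=[C:9]=[O:1].CS[c:11]1[cH:5][cH:4][c:2](-c2ccccc2)[cH:8][cH:7]1`, and what barrier does this step have?

Two bonds have to be broken, C5-C9 and C8-O1, and no new bond joins atoms that are unbonded in the reactant. The step drawn here, read from left to right, is a retro-Diels-Alder loss of carbon dioxide from the bicyclic adduct of a 2-pyrone and an alkyne. Start with the six-membered carbon ring of the reactant, which runs through C11, C7, C8, C2, C4 and C5 and has two double bonds, C11-C7 and C4-C2. C5 and C8 are the bridgeheads, and each bears one hydrogen. A second link joins them: C5 is bonded to the carbonyl carbon C9, C9 to the oxygen O1, and O1 to C8. C11, the ring neighbour of C5, bears a methylthio group. C2, the ring neighbour of C8, bears a phenyl group. C7 and C4 each bear one hydrogen. With C5-C9 and C8-O1 gone, C9 and O1 leave as carbon dioxide, where O1-C9 rises to a double bond. The six-membered ring is now a benzene ring: C5-C4, C5-C11, C2-C8 and C8-C7 gain double-bond character, and C4-C2 and C11-C7, drawn double in the reactant, are now bonds of that benzene ring. Its methylthio and phenyl groups stand para to each other, and C5 and C8 now bear their hydrogens on ring carbons with no bridge between them.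

Counted from the reactant at its lowest located minimum: electronic energies, gas phase, geometries from B3LYP-D3(BJ)/def2-SVP throughout. At B3LYP-D3(BJ)/def2-SVP this step's barrier is 12.9 kcal/mol, at B3LYP-D3(BJ)/def2-TZVP 11.4 kcal/mol: a move by -1.5 kcal/mol. That move has a median of -1.6 kcal/mol in its class (357 steps computed alike) and runs from -2.0 kcal/mol to -1.3 kcal/mol in eight of ten: this step lies inside that span. Take the barrier at B3LYP-D3(BJ)/def2-SVP of a next step computed alike and add the median of its class; the barrier at B3LYP-D3(BJ)/def2-TZVP should lie within 0.4 kcal/mol of that: eight of ten or more of the counted steps lay inside. This step's own barriers, 12.9 kcal/mol at B3LYP-D3(BJ)/def2-SVP and 11.4 kcal/mol at B3LYP-D3(BJ)/def2-TZVP, differ by 1.5 kcal/mol; with the median added the sum reads 11.3 kcal/mol and misses by 0.1 kcal/mol: within the allowance. The 357 steps counted include this step.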